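On seeing the structures, the forecaster thought of an alkenyl group shifting between two atoms. With labels on the reacting atoms, the structures are `C=[C:3](C)[C@:1](C)(O)[C:2](O)=[O:9]>>C=[C:3](C)[O:9]/[C:2](O)=[C:1](\C)O`. In the reactant, C1 carries a methyl group, a hydroxyl group, the carboxyl carbon C2 and the isopropenyl carbon C3, and O9 is the carbonyl oxygen on C2. In the product, C3 is bonded to O9, and C1 and C2 share a double bond, each with a hydroxyl group on it. C1-C3 breaks, C3-O9 forms, C2-O9 drops to a single bond and C1-C2 rises to a double bond.

The forecaster pictured a cyclic transition state of four atoms, with C3 partly bonded to C1 and O9 at once. The forecaster reasoned that a shift of this kind has poor orbital overlap and is costly. It argued that the double bond at C3 and the two hydroxyl groups should help a little, but it concluded that no low-energy route exists for a neutral unimolecular process. The barrier should therefore lie in the range of a difficult pericyclic rearrangement. The forecaster judged the product unfavourable because the strong carbonyl pi bond is lost. The step should then be clearly endothermic, and the transition state should resemble the product and lie late. The breaking C1-C3 bond should be substantially stretched, and the forming C3-O9 bond should be fairly short.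

Turning to the calculation, the path has a single stage. The breaking bond starts from a C1-C3 distance of 1.54 Å at the reactant end of the path and reaches a C1-C3 distance of 2.11 Å at the transition state. The forecast of 2.15 Å for C1-C3 is 0.04 Å longer than the calculated value and counts as a hit. For the forming bond, the path runs to a C3-O9 distance of 1.38 Å at the product end of the path, and on the way it passes through a C3-O9 distance of 1.76 Å at the transition state. The forecast of 1.85 Å for C3-O9 is 0.09 Å longer than the calculated value and counts as a hit.

Energies come next, and the level is M06-2X/def2-TZVP//B3LYP-D3(BJ)/def2-SVP in the gas phase and the energies are given in electronic energy, unless something else is named; a barrier is counted from the minimum at the reactant end of the path. For the step as a whole, the calculation places a reaction energy in electronic energy between the minima at the two ends of the path at M06-2X/def2-TZVP//B3LYP-D3(BJ)/def2-SVP in the gas phase that comes to 29.9 kcal/mol. As for the climb itself, the barrier in electronic energy above the minimum at the reactant end of the path in the gas phase, always with the saddle point and the minima on both sides as optimised at B3LYP-D3(BJ)/def2-SVP, comes to 89.9 kcal/mol at B3LYP-D3(BJ)/def2-SVP, 92.5 kcal/mol at ωB97M-V/def2-TZVP and 93.5 kcal/mol at M06-2X/def2-TZVP. The blind forecast of 50.0 kcal/mol for the barrier in electronic energy above the minimum at the reactant end of the path at M06-2X/def2-TZVP//B3LYP-D3(BJ)/def2-SVP in the gas phase lies 43.5 kcal/mol under the calculated value.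

The remaining question is how far the bonds have come, and by bond order is meant the Wiberg bond order in the IAO basis, by charge the IAO charge, at B3LYP-D3(BJ)/def2-SVP. The optimised structure has C3-O9 with a bond order of 0.51 at the transition state and C1-C3 with a bond order of 0.37. Beside these two stand C1-C2 with a bond order of 1.19 and C2-O9 with a bond order of 1.33. The charge on the migrating carbon goes from C3 with a charge of 0.01 e at the reactant end of the path to C3 with a charge of 0.18 e at the transition state. Its former partner goes from C1 with a charge of 0.19 e at the reactant end of the path to C1 with a charge of 0.07 e at the transition state. The carbonyl oxygen goes from O9 with a charge of -0.45 e at the reactant end of the path to O9 with a charge of -0.41 e at the transition state. Counted bond by bond, C3-O9 has made 50% of its change in bond order, and C1-C3 has made 61% of its change in bond order. For the pair, on average the two forming and breaking bonds stand at 55% of their change in bond order, with a synchronicity of 0.90 at the transition state. The blind forecast that the transition state would be late does not hold: this is a central transition state.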